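The forecaster reasoned that the step would be a fragmentation in which a three-membered ring opens while two hydrogens leave as dihydrogen. The structures can be set side by side. The reactant is `C[C:1]1([NH2:6])[CH2:9][CH2:4]1`, a cyclopropane in which C1 carries a methyl group and the amino nitrogen N6. The products are the imine `[H]/[N:6]=[C:1](\C)[CH:9]=[CH2:4]` and dihydrogen, `[H][H]`. Between these pictures C1-C4 breaks, C9-H9 breaks, N6-H6 breaks and H6-H9 forms. In the drawn product C9-C4 rises to a double bond, and C1-N6 rises to a double bond as well.

On the height of the barrier the forecaster argued that expelling dihydrogen should be costly, since the hydrogen-hydrogen bond was thought to form late and since the bonds from carbon and from nitrogen to hydrogen were judged to be strong. The forecaster assumed that six atoms would have to be organised in a cyclic array. It reasoned further that the lone pair of the amino group would weaken the ring bond and would support the developing imine. The methyl group on C1 was expected to stabilise positive character at that carbon, so the forecaster expected the barrier to be brought down somewhat by both groups.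

On the geometry the forecaster expected the ring bond to be substantially broken at the transition state, since ring opening was thought to drive that motion. The distance between the two hydrogens was expected to be stretched beyond that of dihydrogen, with the hydrogens pictured as mostly migrated but not paired. Given so much bond breaking and a skeleton thought to look like the conjugated product, the forecaster concluded that the transition state should lie late.

The RGD1 data set gives the saddle point and the energies: electronic energies at B3LYP-D3/TZVP in the gas phase, each side as the set optimised it, each molecule on its own. Ours, on the set's geometries, are the bond orders (Wiberg, IAO basis) and the IAO charges, at B3LYP-D3(BJ)/def2-SVP. The set assigned the saddle point to this reaction with a trained classifier, and it reports no path followed from it at a DFT level.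

At the saddle point the reacting atoms form a ring of six atoms. The ring bond comes out with C1-C4 at 2.41 Å at the transition state, and the forecast of 2.05 Å for C1-C4 was 0.36 Å too short. Its strength there is given by a C1-C4 bond order of 0.14. For the two hydrogens the optimised structure has H6-H9 at 1.16 Å. The forecast of 1.05 Å for H6-H9 was 0.11 Å too short, which counts as a hit. The two bonds that give up these hydrogens appear with C9-H9 at 1.54 Å and N6-H6 at 1.21 Å. The bonds that gain double-bond character show a C9-C4 bond order of 1.52 and a C1-N6 bond order of 1.68.

How far has each bond come? For the ring bond, C1-C4 has made 86% of its change in bond order, while C9-H9 has made 56% of its change in bond order. For the other two, N6-H6 has made 42% of its change in bond order, and H6-H9 has made 31% of its change in bond order. Among these bonds, at the transition state, C1-C4 is further along than C9-H9, and C9-H9 is further along than H6-H9 at the transition state. Over all of them, the four forming and breaking bonds have made 54% of their change in bond order on average at the transition state, and the spread among them is expressed by a synchronicity of 0.79 at the transition state. Regarding the position of the saddle point, the blind forecast that the transition state would be late does not hold: the transition state is central.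

The energies remain. The balance between the two sides is a reaction energy of 17.7 kcal/mol. The back reaction faces a reverse barrier of 58.5 kcal/mol above the separate products. In the forward direction the calculation finds a 76.2 kcal/mol barrier above the reactant; the blind forecast of 62.0 kcal/mol for the barrier was 14.2 kcal/mol too low.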